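`C[N+:7](=[CH2:4])[N-:3]C(=O)C(F)(F)F.N#CC[C:5]#[CH:8]>>C[N:7]1[CH2:4][C:5](CC#N)=[CH:8][N:3]1C(=O)C(F)(F)F`

`C[N+:7](=[CH2:4])[N-:3]C(=O)C(F)(F)F.Fc1cccc([C:5]#[CH:8])c1>>C[N:7]1[CH2:4][C:5](c2cccc(F)c2)=[CH:8][N:3]1C(=O)C(F)(F)F`

As drawn, from left to right, either reaction is a 1,3-dipolar cycloaddition of an azomethine imine to an alkyne.

Same azomethine imine in both: N7 carries a methyl group and the formal positive charge and is double-bonded to the methylene carbon C4, while N3, bonded to N7, carries the formal negative charge and a trifluoroacetyl group. The partner in both is a terminal alkyne, with C8 as the end carbon bearing hydrogen and C5 as the inner carbon. For the cyanomethyl member and the 3-fluorophenyl member alike, two bonds form, C4-C5 and N3-C8, and no bond breaks as drawn. C4-N7 drops to a single bond. C5-C8 is drawn triple in the alkyne and double in the product. The nitrogen-nitrogen bond stays in place.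

The one group that differs sits directly on C5, an atom that takes on a new bond. In the cyanomethyl member it is a methylene carbon carrying a cyano group. In the 3-fluorophenyl member it is a benzene ring attached through one ring carbon, with fluorine meta to that attachment.

Each product is a five-membered ring of N3, N7, C4, C5 and C8 with no formal charges. N3 keeps the trifluoroacetyl group, N7 keeps the methyl group, and C4 is a ring methylene carbon.

No lower barrier is named where the two lie within 1.0 kcal/mol; all barriers here come from one level, B3LYP-D3(BJ)/def2-SVP, in the gas phase; a barrier means, for both members, the height above the separated molecules; both kinds of energy are computed on one set of geometries, optimised at B3LYP-D3(BJ)/def2-SVP, with the harmonic frequencies from there; the zero-point-corrected energy is the electronic energy plus the zero-point energy of the harmonic vibrations.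

The cyanomethyl member comes to a barrier of 5.4 kcal/mol in electronic energy, the 3-fluorophenyl member to one of 7.1 kcal/mol, a gap of 1.7 kcal/mol with the cyanomethyl member as the lower.

For the cyanomethyl member the barrier in the zero-point-corrected energy is 6.4 kcal/mol, for the 3-fluorophenyl member it is 7.9 kcal/mol: the two lie 1.5 kcal/mol apart, and the cyanomethyl member has the lower barrier.

Between electronic energy and the zero-point-corrected energy the two barriers move by +1.0 kcal/mol (the cyanomethyl member) and +0.8 kcal/mol (the 3-fluorophenyl member); taken as the 3-fluorophenyl member's barrier less the cyanomethyl member's, the gap is +1.7 kcal/mol in electronic energy and +1.5 kcal/mol in the zero-point-corrected energy, a move of 0.2 kcal/mol.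

Over 99 counted pairs, made of 121 reactions of this class, by size, the median move is 1.0 kcal/mol for a barrier and 0.2 kcal/mol for a gap, and eight gaps of ten move by 0.3 kcal/mol or less; 71 of the pairs have a gap that is called in electronic energy: in the zero-point-corrected energy the order is kept in 70 of these, turned round in none and too close to call in 1; the count takes in this pair too.

With a further pair of the class in view, carry the gap over from electronic energy to the zero-point-corrected energy unchanged and allow 0.3 kcal/mol, which covers eight cases of ten; a single barrier is another matter: its median move, 1.0 kcal/mol, is at least twice the gap's, 0.2 kcal/mol; the 0.3 kcal/mol comes from the spread of the gaps' moves and says nothing of the error of the harmonic treatment.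

This pair's gap moves by 0.2 kcal/mol, within the allowance of 0.3 kcal/mol; and the order stands: the lower barrier is the cyanomethyl member's in electronic energy and in the zero-point-corrected energy.

How often such an estimate holds was counted on some computed cases of the class; for further cases it may hold less often.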